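What is the barrier of the step `C1CC1[N+:4](=[CH2:6])[O-:3].N#CC[N:5]=[CH2:7]>>N#CC[N:5]1[O:3][N:4](C2CC2)[CH2:6][CH2:7]1`, and which numbers can stand for it? On the left, N4 carries a three-membered carbon ring, the negatively charged O3 and a double bond to the methylene end C6. In the partner, N5 carries the cyanomethyl group and a double bond to the methylene end C7. Across the two molecules, C6-C7 forms and O3-N5 forms, while C6-N4 drops to a single bond and C7-N5 drops to a single bond. The product holds a five-membered ring. The three-membered ring stays on N4, and the cyanomethyl group stays on N5.

The step drawn here, read from left to right, is a 1,3-dipolar cycloaddition of a nitrone to an imine. This way round is computed here as a rival to the other one; whether partners of these two kinds take it in an experiment is not said here. The saddle point treated here has the exo shape.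

How high does that saddle point stand? How far does its height move from one kind of energy to the next? And how far does it move with the starting point of the count?

Barriers are counted from the separated molecules; unless something else is named they are given in electronic energy, in the gas phase, at ωB97M-V/def2-TZVP//B3LYP-D3(BJ)/def2-SVP. Starting from the bare electronic energy, the calculation finds a barrier of 15.4 kcal/mol in electronic energy above the separated molecules at ωB97M-V/def2-TZVP//B3LYP-D3(BJ)/def2-SVP in the gas phase.

Zero-point energy is the vibrational energy that a molecule retains even in its ground vibrational state. With this term included, the step has a barrier of 17.5 kcal/mol in electronic energy with zero-point energy above the separated molecules at ωB97M-V/def2-TZVP//B3LYP-D3(BJ)/def2-SVP in the gas phase. Enthalpy is the next kind, and here the step has a barrier of 16.7 kcal/mol in enthalpy above the separated molecules at ωB97M-V/def2-TZVP//B3LYP-D3(BJ)/def2-SVP in the gas phase. Free energy comes next, with a barrier of 30.4 kcal/mol in free energy (harmonic, 1 atm) above the separated molecules at ωB97M-V/def2-TZVP//B3LYP-D3(BJ)/def2-SVP in the gas phase. The treatment of the low modes is the next choice, and the Grimme treatment brings a barrier of 31.0 kcal/mol in free energy (low modes after Grimme, 1 atm) above the separated molecules at ωB97M-V/def2-TZVP//B3LYP-D3(BJ)/def2-SVP in the gas phase. The standard state is the remaining choice. The harmonic treatment then comes to a barrier of 28.5 kcal/mol in free energy (harmonic, 1 M) above the separated molecules at ωB97M-V/def2-TZVP//B3LYP-D3(BJ)/def2-SVP in the gas phase, and the Grimme treatment comes to a barrier of 29.1 kcal/mol in free energy (low modes after Grimme, 1 M) above the separated molecules at ωB97M-V/def2-TZVP//B3LYP-D3(BJ)/def2-SVP in the gas phase.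

Where does the count begin? For two partners it can begin at the separated molecules or at the complex that they form. Counted from that complex, the saddle point stands at a barrier of 22.8 kcal/mol in electronic energy above the complex of the two partners at ωB97M-V/def2-TZVP//B3LYP-D3(BJ)/def2-SVP in the gas phase. In free energy, the same complex gives a barrier of 25.5 kcal/mol in free energy (low modes after Grimme, 1 atm) above the complex of the two partners at ωB97M-V/def2-TZVP//B3LYP-D3(BJ)/def2-SVP in the gas phase.

How far apart do the two zeros lie? Counted from the complex of the two partners the barrier in electronic energy at B3LYP-D3(BJ)/def2-SVP in the gas phase is 9.6 kcal/mol higher than counted from the separated molecules. Keep basis-set superposition in mind: with a double-zeta basis, partners that sit close use each other's basis functions, so the complex and the saddle point both come out a few kcal/mol too low relative to the separated molecules.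

Where does the step lead? The path has a 10.4 kcal/mol reaction energy in electronic energy between the minima at the two ends of the path at B3LYP-D3(BJ)/def2-SVP in the gas phase. The step has a 6.5 kcal/mol reaction energy in electronic energy between the minima at the two ends of the path at ωB97M-V/def2-TZVP//B3LYP-D3(BJ)/def2-SVP in the gas phase.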